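`Br[c:8]1[cH:2][cH:5]o[cH:1]1.CO/[CH:6]=[CH:7]/C=O>>CO[C@@H:6]1[C@@H:5]2O[C@@H:1]([C:8](Br)=[CH:2]2)[C@H:7]1C=O`

`Br[c:8]1[cH:2][cH:5]o[cH:1]1.CC/[CH:6]=[CH:7]/C=O>>CC[C@H:6]1[C@H:5]2O[C@H:1]([C:8](Br)=[CH:2]2)[C@@H:7]1C=O`

The two reactions drawn here belong to one class: read from left to right, each is a Diels-Alder reaction.

The furan is the same in the methoxy member and the ethyl member: a five-membered ring of one oxygen and four carbons, with a bromine on C8. Going round the ring from the oxygen, the carbons run C1, C8, C2, C5, which puts C1 and C5 on the oxygen. The other partner in each is an unsaturated aldehyde with a formyl group on C7, the far end of its C6-C7 double bond from C6.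

Two new bonds form, C5-C6 and C1-C7, and no bond breaks outright. C6-C7 drops to a single bond, C5-C2 and C8-C1 each drop to a single bond, and C2-C8 rises to a double bond.

The one group that is changed sits on C6, an atom that gains a bond: a methoxy group, joined through its oxygen, in the methoxy member, and an ethyl group, joined through carbon, in the ethyl member.

Each product has a six-membered carbon ring, made of C1, C8, C2, C5, C6 and C7, with the furan oxygen left as a bridge between C1 and C5.

One set of geometries, from B3LYP-D3(BJ)/def2-SVP, serves both levels; a barrier means, for both members, the height above the separated molecules; the numbers compared are electronic energies in the gas phase; at 1.0 kcal/mol or less a gap counts as too close to call.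

The methoxy member's barrier stands at 27.2 kcal/mol and the ethyl member's at 20.5 kcal/mol at M06-2X/def2-TZVP: the ethyl member has the lower one, by 6.7 kcal/mol.

For the methoxy member the barrier at ωB97M-V/def2-TZVP is 26.6 kcal/mol, for the ethyl member it is 20.2 kcal/mol, a gap of 6.4 kcal/mol with the ethyl member as the lower.

Set against M06-2X/def2-TZVP, ωB97M-V/def2-TZVP moves the methoxy member's barrier by -0.6 kcal/mol and the ethyl member's by -0.3 kcal/mol; with its sign, as the ethyl member's barrier less the methoxy member's, the gap reads -6.7 kcal/mol and then -6.4 kcal/mol: a move of 0.3 kcal/mol.

Among 3,577 counted pairs that 3,821 reactions of the class form, a gap moves by 0.2 kcal/mol in the median where a barrier moves by 0.8 kcal/mol (sizes alone), and by 0.3 kcal/mol or less in eight pairs of ten; of the 1,957 pairs whose gap is called at M06-2X/def2-TZVP, the order is kept at ωB97M-V/def2-TZVP by 1,832, turned round by none and too close to call for 125; this pair is among those counted.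

Where a further pair of the class comes in, the gap at M06-2X/def2-TZVP stands for the gap at ωB97M-V/def2-TZVP, give or take 0.3 kcal/mol in eight cases of ten; the barriers themselves move at least twice as far: 0.8 kcal/mol in the median against 0.2 kcal/mol; these numbers are on the change of level alone, not on how true either level is.

This pair's own move of the gap, 0.3 kcal/mol, lies within the 0.3 kcal/mol of eight in ten; and the order stands: the lower barrier is the ethyl member's at M06-2X/def2-TZVP and at ωB97M-V/def2-TZVP.

How often such an estimate holds was counted on some computed cases of the class; for further cases it may hold less often.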